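Which bonds change when this sulfide meets this peracid, and how large is the barrier of the step?

Start with the groups at the reacting atoms. In the sulfide `C[S:2]c1ccc(Cl)cc1`, S2 is joined by two single bonds to carbon: one to a methyl group and one to a benzene ring, and that ring bears chlorine at the carbon para to S2. In `C[C:6](=[O:8])[O:4][OH:7]`, peracetic acid, C6 is bonded to O4, O4 to O7, and O7 to H7. C6 also bears a methyl group and a double bond to O8. Every atom on both sides is drawn neutral. The reaction as drawn is `C[S:2]c1ccc(Cl)cc1.C[C:6](=[O:8])[O:4][OH:7]>>C[S@:2](c1ccc(Cl)cc1)=[O:7].C[C:6]([OH:8])=[O:4]`.

As drawn, from left to right, this step is an oxidation of a sulfide or thiophene at sulfur by a peracid.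

S2 is the atom that receives oxygen, and that oxygen is O7, the peroxide oxygen carrying H7. Two bonds form: S2-O7 and H7-O8. Two bonds break: O7-O4 and O7-H7. O7 therefore exchanges both of its partners, O4 and H7, for S2. H7 ends on O8, the carbonyl oxygen of the peracid, and O4 keeps its bond to C6. That bond changes its order as well: O4-C6 rises to a double bond, and C6-O8 drops to a single bond. The two oxygens on C6 thus exchange their roles, with O4 now the carbonyl oxygen and O8 the hydroxyl oxygen. The methyl groups and the chlorinated ring appear on the product side as they stand on the reactant side.

New in the sulfoxide `C[S@@:2](=[O:7])c1ccc(Cl)cc1` is the S2-O7 bond, drawn double, so that S2 bears the methyl group, the ring and O7, with one configuration drawn at S2. New in the acetic acid `C[C:6](=[O:4])[OH:8]` is the H7-O8 bond.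

Counted from the separated molecules; in this class two molecules meet at the saddle point; all at B3LYP-D3(BJ)/def2-SVP, geometries and harmonic frequencies too, as ideal gases at 298.15 K and 1 atm each. A Gibbs free energy of activation adds to the electronic barrier the changes in zero-point energy, thermal enthalpy and, times minus the temperature, entropy. In electronic energy 5.9 kcal/mol, in free energy 15.9 kcal/mol: this reaction's correction comes to +10.0 kcal/mol. Two molecules become one unit at the saddle point, so free motion turns into vibration: the entropy term alone comes to +10.3 kcal/mol. In the 69 reactions counted for this class the median correction is +10.5 kcal/mol, four in five from +9.8 kcal/mol to +11.9 kcal/mol; here it lies inside that range. What to try on a further reaction of the class: add 10.5 kcal/mol, allow a margin of 1.4 kcal/mol; at least four cases in five stayed inside that. This reaction's own sum, 16.4 kcal/mol, misses the computed 15.9 kcal/mol by 0.5 kcal/mol: inside the margin.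

How often such an estimate holds was counted on some computed cases of the class; for further cases it may hold less often.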